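`C[C:9](=[CH2:1])[CH2:5][B-:8](F)(F)[N+:2](C)=[CH2:7]`

Bonds to make and break, C1-C7 and C5-B8, both read off this drawing: `C[C:9](=[CH2:1])[CH2:5][B-:8](F)(F)[N+:2](C)=[CH2:7]>>C[C:9]([CH2:1][CH2:7][N:2](C)[B:8](F)F)=[CH2:5]`. As drawn, from left to right, this step is a transfer of the allyl group from boron to the imine carbon within the adduct of an allylborane with an imine, over a ring of six, giving an aminoborane. Start with boron: in the reactant B8 carries a formal minus charge and holds two fluorines, C5 and N2. N2 carries a formal plus charge and holds B8, a methyl group and, by a double bond, C7, a methylene end. C5 is a methylene carbon between B8 and C9; C9 bears a methyl group and a double bond to C1, the other methylene end. Now the changes. C1-C7 forms, linking the two methylene ends. C5-B8 breaks. C1-C9 drops to a single bond, C9-C5 rises to a double bond, and N2-C7 drops to a single bond. In the product C5 is a terminal methylene, C7 and C1 make a two-carbon chain from N2 to C9, and B8 has three neighbours. Neither N2 nor B8 carries a formal charge there. The ring of reacting atoms at the saddle point is a boat. The barriers told here are electronic energies, all at B3LYP-D3(BJ)/def2-SVP; the zero of every barrier is the reactant at its lowest located minimum; every structure stays as optimised in the gas phase; a solvent model changes the energy alone. This step has a barrier of 12.4 kcal/mol in the gas phase and one of 14.3 kcal/mol in a conductor-like polarizable continuum model of acetonitrile: a change of +1.9 kcal/mol. In the class as counted, 81 steps, the median shift of the barrier is +2.1 kcal/mol; eight of ten lie between +0.9 kcal/mol and +3.2 kcal/mol; this step belongs to those counted and lies within that span. When a further step of the class is taken up, the class's rule gives that step's barrier in the conductor-like model of acetonitrile as the one in the gas phase plus 2.1 kcal/mol; the margin that goes with the estimate is 1.2 kcal/mol (so far does the span reach from its median); the margin is as wide as the shift scatters in the class and says nothing of a model's accuracy; at 1.2 kcal/mol the margin is over half of the median's 2.1 kcal/mol: the rule says which way the barrier shifts rather than how far. With this step's own numbers the rule reads 12.4 kcal/mol plus 2.1 kcal/mol, or 14.5 kcal/mol; the barrier computed in the conductor-like model of acetonitrile is 14.3 kcal/mol, a distance of 0.2 kcal/mol, inside the margin; without the 2.1 kcal/mol of the rule the gap is 1.9 kcal/mol.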